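Notes to self on this one step: `c1c(COc2ccc(cc2)[C@H]([CH2:3])C=C)ccc(OC)c1.N#C[CH:5]=[CH2:4]>>c1cc(COc2ccc([C@@H](C=C)[CH2:3][CH2:4][CH:5]C#N)cc2)ccc1OC`.

C3 is a terminal methylene carbon, drawn as a radical. Its only carbon neighbour is the stereocentre, which bears a vinyl group and an aryl ring, and that ring carries a methoxybenzyl ether at its para position. On the other partner, C4 is the bare methylene end of the acrylonitrile. C5 is the other alkene carbon, and it bears the cyano group and one hydrogen.

In kind, the step is an addition of a carbon radical to an alkene bearing an acceptor group.

One bond forms as drawn, and that is C3-C4. C4-C5 becomes a single bond. In the product the radical centre sits on C5, right beside the cyano group. The vinyl group, the aryl ring and the ether are drawn the same on both sides.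

Open questions for later me: how close are C3 and C4 at the transition state? How far has C4-C5 stretched there? How high does the barrier lie, and where does the step finish?

The optimised structures give C3-C4 of length 2.34 Å at the saddle point, alongside C4-C5 measuring 1.35 Å at the transition state. For comparison, the alkene bond appears as C4-C5 measuring 1.33 Å at the reactant end and as C4-C5 measuring 1.50 Å in the path's last minimum. The new bond, for its part, shows C3-C4 at 1.54 Å in the path's last minimum.

Now the energies. Here numbers mean gas-phase electronic energy, measured from the complex of the two partners. Both energies and geometries were computed with OrbMol v2, a neural network potential. The calculation shows a barrier of 5.8 kcal/mol. The step comes out with a reaction energy of -30.7 kcal/mol, from one end of the path to the other. The barrier starts from one conformer and arrangement of the partners, and a lower one may exist. The potential was trained to match ωB97M-V with def2-TZVPD.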